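How close can somebody come to this step's barrier and transition state with nothing but the structures to go on?

Let us begin with what the forecaster had in front of it. It could see the structures, the bonds that change, the level and the medium, and it could see no number from the calculation. The reaction as drawn is `COC[n:9]1[n:7][c:2](-c2ccccc2)[o:5][c:8]1=O>>COC[N-:9][N+:7]#[C:2]c1ccccc1.O=[C:8]=[O:5]`. As drawn, from left to right, this step is a loss of carbon dioxide from a 1,3,4-oxadiazol-2(3H)-one to a nitrile imine.

Read the left side with me. It holds a five-membered ring. Going round it, one meets N9, N7, C2, O5 and C8. N9 carries the methoxymethyl group, C2 carries the phenyl group, and C8 carries the carbonyl oxygen. On the right side the ring is gone: C2-O5 and N9-C8 break, and C8 leaves with O5 as carbon dioxide. The other fragment keeps N9, N7 and C2 in a chain.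

Now follow the forecaster's reasoning. The forecaster reasoned that a stable neutral ring would give way to a dipolar fragment and a very stable small molecule. It concluded that the step should be uphill in electronic energy and that the transition state should therefore be late. The phenyl group on C2 should lower the barrier somewhat by conjugation with the developing dipole. The forecaster thought that pushing electron density from O5 into carbon dioxide should be easy, so that C2-O5 should stretch further. The forecaster argued that N9-C8 should stretch less since N9 would have to carry a negative charge with only weak stabilisation. The forecaster guessed a figure for the barrier and for each of the two lengths.

Now to the calculation. The level is ωB97M-V/def2-TZVP//B3LYP-D3(BJ)/def2-SVP in the gas phase and the energies are given in electronic energy, unless something else is named; a barrier is counted from the reactant at its lowest located minimum. Start with the climb from the ring to the saddle point. The barrier in electronic energy above the reactant at its lowest located minimum in the gas phase, always with the saddle point and the minima on both sides as optimised at B3LYP-D3(BJ)/def2-SVP, comes to 52.2 kcal/mol at B3LYP-D3(BJ)/def2-SVP, 52.9 kcal/mol at B3LYP/6-31G(d), 55.3 kcal/mol at ωB97X-D/6-311+G(d,p), 59.2 kcal/mol at ωB97X-D/def2-SVP and 57.8 kcal/mol at ωB97M-V/def2-TZVP. The blind forecast of 38.0 kcal/mol for the barrier in electronic energy above the reactant at its lowest located minimum at ωB97M-V/def2-TZVP//B3LYP-D3(BJ)/def2-SVP in the gas phase lies 19.8 kcal/mol under the calculated value. For the whole step there is a reaction energy in electronic energy between the separate, relaxed molecules of the two sides at ωB97M-V/def2-TZVP//B3LYP-D3(BJ)/def2-SVP in the gas phase that comes to 52.0 kcal/mol.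

Next comes the geometry. The saddle point has a single imaginary frequency of 214i cm-1. Take the carbon-oxygen bond of the ring. The path starts with C2-O5 measuring 1.37 Å at the reactant end of the path and reaches C2-O5 measuring 2.46 Å at the transition state. The forecast of 1.98 Å for C2-O5 is 0.48 Å shorter than the calculated value. Now the nitrogen-carbon bond of the ring. The path starts with N9-C8 measuring 1.38 Å at the reactant end of the path and reaches N9-C8 measuring 1.66 Å at the transition state. On this distance, the forecast of 1.75 Å for N9-C8 is 0.09 Å longer than the calculated value and counts as a hit.

That leaves the look of the transition state. By bond order is meant the Wiberg bond order in the IAO basis, by charge the IAO charge, at B3LYP-D3(BJ)/def2-SVP. How far has each bond come? The bond order of N9-C8 at the transition state, 0.63, is larger than that of C2-O5, 0.11. C2-O5 stands at 89% of its change in bond order at the transition state, and N9-C8 stands at 46% of its change in bond order. Along the path the bonds change in one stage, and along the path C2-O5 changes before N9-C8. The two breaking bonds have made 67% of their change in bond order on average at the transition state. The blind forecast that the transition state would be late holds: the saddle point is late.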